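`FC(F)[CH2:9][OH:8].C/[N:4]=[CH:3]/c1cc(F)cc(F)c1`

In the alcohol, C9 carries a difluoromethyl group, the hydroxyl oxygen O8 and the hydrogen H9. In the imine, C3 carries an aryl ring with two meta fluorines, and N4 carries a methyl group. The reaction as drawn is `FC(F)[CH2:9][OH:8].C/[N:4]=[CH:3]/c1cc(F)cc(F)c1>>FC(F)[CH:9]=[O:8].C[NH:4][CH2:3]c1cc(F)cc(F)c1`. The step drawn here, read from left to right, is an uncatalysed transfer of two hydrogens from an alcohol to an imine. The bonds H9-C9 and O8-H8 break, the bonds H9-C3 and H8-N4 form, C9-O8 gains double-bond character and C3-N4 drops to a single bond.

The forecaster reasoned that two hydrogens had to migrate in one pass between closed-shell neutral partners. The difluoromethyl group on C9 would make H9 a poorer hydride donor and should raise the barrier. The same fluorines should help the proton half a little, and the ring fluorines should favour hydride acceptance at C3. The forecaster expected the deactivated donor to place the barrier above that of a plain alcohol and imine pair. For the overall energy, the forecaster judged the trade of a carbon-nitrogen double bond for a carbon-oxygen double bond to be close to even. It reasoned that the difluoromethyl group would destabilize the product carbonyl, and that conjugation with the aryl ring would stabilize the reactant imine. It expected both effects to push the step uphill.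

What follows is electronic energy at ωB97M-V/def2-TZVP on geometries from B3LYP-D3(BJ)/def2-SVP in the gas phase, with each barrier counted from the separated molecules, wherever nothing else is named. The calculation gives a 30.2 kcal/mol barrier in electronic energy above the separated molecules at ωB97M-V/def2-TZVP//B3LYP-D3(BJ)/def2-SVP in the gas phase. The blind forecast of 38.0 kcal/mol for the barrier in electronic energy above the separated molecules at ωB97M-V/def2-TZVP//B3LYP-D3(BJ)/def2-SVP in the gas phase lies 7.8 kcal/mol over the calculated value.

Zero-point energy is the first term to enter, and the saddle point then shows a 28.6 kcal/mol barrier in electronic energy with zero-point energy above the separated molecules at ωB97M-V/def2-TZVP//B3LYP-D3(BJ)/def2-SVP in the gas phase. The next term is the heat that must be taken up at constant pressure to carry the reactants to the transition state, once zero-point and thermal motion are counted. For this kind of energy the step has a 28.2 kcal/mol barrier in enthalpy above the separated molecules at ωB97M-V/def2-TZVP//B3LYP-D3(BJ)/def2-SVP in the gas phase. Free energy comes next, and the step has a 40.7 kcal/mol barrier in free energy (harmonic, 1 atm) above the separated molecules at ωB97M-V/def2-TZVP//B3LYP-D3(BJ)/def2-SVP in the gas phase. The treatment of the low modes leads to a 42.2 kcal/mol barrier in free energy (low modes after Grimme, 1 atm) above the separated molecules at ωB97M-V/def2-TZVP//B3LYP-D3(BJ)/def2-SVP in the gas phase. The standard state is the last choice, and it leads to a 38.8 kcal/mol barrier in free energy (harmonic, 1 M) above the separated molecules at ωB97M-V/def2-TZVP//B3LYP-D3(BJ)/def2-SVP in the gas phase and to a 40.3 kcal/mol barrier in free energy (low modes after Grimme, 1 M) above the separated molecules at ωB97M-V/def2-TZVP//B3LYP-D3(BJ)/def2-SVP in the gas phase.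

The path ends with a 10.0 kcal/mol reaction energy in electronic energy between the minima at the two ends of the path at ωB97M-V/def2-TZVP//B3LYP-D3(BJ)/def2-SVP in the gas phase. The geometry level has a 12.6 kcal/mol reaction energy in electronic energy between the minima at the two ends of the path at B3LYP-D3(BJ)/def2-SVP in the gas phase. The calculation finds a 5.7 kcal/mol reaction energy in electronic energy between the separate, relaxed molecules of the two sides at ωB97M-V/def2-TZVP//B3LYP-D3(BJ)/def2-SVP in the gas phase. The blind forecast of 4.0 kcal/mol for the reaction energy in electronic energy between the separate, relaxed molecules of the two sides at ωB97M-V/def2-TZVP//B3LYP-D3(BJ)/def2-SVP in the gas phase lies 1.7 kcal/mol under the calculated value and counts as a hit.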